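At the reactant end of the path stand two separate molecules, and the step as a whole is drawn `COC(=O)[C:3]#[N+:2][N-:5]C.OC[C:8]#[CH:1]>>COC(=O)[c:3]1[n:2][n:5](C)[c:8](CO)[cH:1]1`. As drawn, from left to right, this step is a 1,3-dipolar cycloaddition of a nitrile imine to an alkyne. In `COC(=O)[C:3]#[N+:2][N-:5]C`, C3 carries the methyl ester group and is triply bonded to N2, which bears the formal positive charge; N2 is bonded to N5, which bears the formal negative charge and a methyl group. In `OC[C:8]#[CH:1]`, C8 carries the hydroxymethyl group and is triply bonded to C1, the terminal carbon with its hydrogen. The drawn product `COC(=O)[c:3]1[cH:1][c:8](CO)[n:5](C)[n:2]1` contains a five-membered ring with two adjacent nitrogen atoms. Its ring atoms, in sequence, are C3, N2, N5, C8 and C1. Two bonds form to close that ring, C3-C1 and N5-C8, one at each end of the chain C3, N2, N5. C1, which carries the hydrogen, joins C3, and C8, which carries the hydroxymethyl group, joins N5. In the drawn product N2 remains bonded to C3 and N5, and C1 keeps its hydrogen. C3-N2 and C1-C8 are drawn as triple bonds at the reactant end and as ring bonds at the product end.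

Following these atoms along the path takes a convention for energies and for bond orders. Throughout, the level is B3LYP-D3(BJ)/def2-SVP in the gas phase, the energies are given in electronic energy and a barrier is counted from the complex of the two partners, unless something else is named. By bond order is meant the Wiberg bond order in the IAO basis, by charge the IAO charge. The pairs to watch are C3 with C1 and N5 with C8. 3% into the stretch of the path in which the bonds change, the electronic energy at B3LYP-D3(BJ)/def2-SVP in the gas phase stands at 6.7 kcal/mol above the complex of the two partners; C3-C1 is 2.42 Å long (bond order 0.11), N5-C8 is 2.87 Å long (0.05). Where does the transition state lie? The transition state is reached at 15% of the stretch of the path in which the bonds change. How early or late is it by the bond orders? Early or late is judged here by the bond orders: on average the two forming bonds have come 15% of their way at the transition state (early under 40%, late over 60%), which makes it early; the place on the way, in per cent of the stretch, is a second measure. For the height of the transition state, the calculation gives a barrier of 8.5 kcal/mol at B3LYP-D3(BJ)/def2-SVP in the gas phase, in electronic energy, above the complex of the two partners. Beside it stands a barrier of 12.4 kcal/mol at ωB97M-V/def2-TZVP//B3LYP-D3(BJ)/def2-SVP in the gas phase, in electronic energy, above the complex of the two partners.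

Do C3-C1 and N5-C8 change together or one after the other? Along the path N5-C8 lags behind C3-C1. On the same stretch, C3-C1 reaches half of its change at 32% of the stretch of the path in which the bonds change, and N5-C8 reaches half of its change at 65% of that stretch. The path has a single stage. The bonds to read again are C3-C1 and N5-C8. 98% into the stretch of the path in which the bonds change, the electronic energy at B3LYP-D3(BJ)/def2-SVP in the gas phase stands at 84.9 kcal/mol below the complex of the two partners; C3-C1 is 1.43 Å long (bond order 1.25), N5-C8 is 1.49 Å long (1.13). From the point at 98% of that stretch the energy has 20.5 kcal/mol yet to fall to the minimum at the product end of the path. The step has a reaction energy of -105.4 kcal/mol at B3LYP-D3(BJ)/def2-SVP in the gas phase, in electronic energy, between the minima at the two ends of the path.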